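Reading the bonds that change off the drawing: `CC(N)C[C:1](=O)[C:2](C)=[O:3]>>CC(N)C[C:1](=O)/[O+:3]=[C-:2]/C`. The starting molecule is a chain with two neighbouring ketone carbonyl groups, a methyl group at one end and an amine-bearing carbon further along the other. In the product an acyl group sits on a positively charged oxygen, which is double-bonded to a carbon drawn with a negative charge. C1-O3 forms and C1-C2 breaks.

In e, and in the order reactant end of the path, transition state, product end, the labelled atoms bear these IAO charges, at B3LYP-D3(BJ)/def2-SVP: C2 0.34, 0.11, -0.02; C1 0.34, 0.48, 0.55; O3 -0.37, -0.30, -0.26. C2 is the carbonyl carbon that carries the methyl group, the atom drawn as the carbanion in the product, and the largest shift toward negative charge among the labelled atoms on the way to the transition state is C2's: 0.23 e. C1 is the other carbonyl carbon, joined to the methylene group of the chain and keeping its own unlabelled oxygen on both sides of the arrow; among the labelled atoms C1 has become more positive by 0.14 e on the way to the transition state, more than any other. Most of the shift in charge on the labelled atoms is done by the transition state.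

The Wiberg bond orders (IAO basis, at B3LYP-D3(BJ)/def2-SVP) of the bonds that change, again at the reactant end of the path, the transition state and the product end: C1-O3 0.07, 0.56, 0.84; C1-C2 0.91, 0.42, 0.01; C2-O3 1.88, 1.57, 1.40. The acyl carbon C1 travels from carbon to the neighbouring oxygen, and the reacting atoms close a ring of three at the transition state. A synchronicity of 1 would mean that the bonds that form or break (C1-O3 and C1-C2) have all gone through the same share of their change in bond order at the transition state; it is 0.92, and the bonds that only change their order are not counted in it. Added up over the changing bonds that end at one atom, the Wiberg orders at the reactant end of the path, at the transition state and at the product end come to: C2 (C1-C2 and C2-O3): 2.79, 1.99, 1.41, at the transition state neither lowest nor highest by as much as 0.10; C1 (C1-O3 and C1-C2): 0.98, 0.98, 0.85, at the transition state neither lowest nor highest by as much as 0.10.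

For this acyl migration from C2 to O3 the calculation gives a barrier of 63.7 kcal/mol in electronic energy above the minimum at the reactant end of the path at ωB97M-V/def2-TZVP//B3LYP-D3(BJ)/def2-SVP in the gas phase.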